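Let us put the two structures on the board and read them slowly. The step in front of us is `CC(=O)[C:5](=[O:2])[C@@H:3](C)[Si:6](C)(C)C>>CC(=O)/[C:5]([O:2][Si:6](C)(C)C)=[CH:3]\C`. On the left, C5 is a carbonyl carbon: O2 is its doubly bonded oxygen, and its other two neighbours are the acetyl group and C3. Two carbonyl groups therefore stand side by side in this molecule. C3 is a stereocentre and carries a methyl group, a hydrogen and the silicon atom Si6, and Si6 in turn carries three methyl groups. On the right, Si6 is bonded to O2, C3 keeps its methyl group and its hydrogen, and the acetyl group is still on C5. C3 is no stereocentre on the right, and the double bond between C3 and C5 is drawn with a defined geometry. O2 and C3 are both neighbours of C5, so the silicon moves between two atoms that share one neighbour. Counting along the chain from the silicon, we pass C3, then C5, then O2, and the silicon ends up on the atom at the other end of that chain.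

Comparing the drawings atom by atom, we see that Si6-O2 forms and Si6-C3 breaks. C5-O2 drops to a single bond, and C3-C5 rises to a double bond. The acetyl group and the three methyl groups on Si6 look the same on both sides. The step drawn here, read from left to right, is a 1,3-shift of a silyl group from carbon to oxygen.

For the numbers we are about to use, the level is B3LYP-D3(BJ)/def2-SVP in the gas phase and the energies are given in electronic energy, unless something else is named; a barrier is counted from the minimum at the reactant end of the path. For the bonds, the charges are IAO charges and the bond orders are of Wiberg's kind, in the IAO basis. The path has a single stage.

Take Si6 and its bonds to O2 and C3: at 24% of the stretch of the path in which the bonds change the electronic energy at B3LYP-D3(BJ)/def2-SVP in the gas phase is 23.8 kcal/mol above the minimum at the reactant end of the path, with Si6-O2 at 2.27 Å (bond order 0.17), Si6-C3 at 2.09 Å (0.64). Where along this stretch does the transition state lie? The transition state comes at 47% of the stretch of the path in which the bonds change. How high does the saddle point stand? The calculation gives a barrier of 31.6 kcal/mol in electronic energy above the minimum at the reactant end of the path at B3LYP-D3(BJ)/def2-SVP in the gas phase. Right beside it we write a barrier of 29.2 kcal/mol in electronic energy above the minimum at the reactant end of the path at ωB97M-V/def2-TZVP//B3LYP-D3(BJ)/def2-SVP in the gas phase. And how far have the bond changes come at that saddle point? Judged by how far the bond changes have come at the transition state, 51% on average (under 40% early, over 60% late), the transition state is central; the per cent of the stretch says where it lies on the way, which is another measure.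

Now we look again at Si6-O2 and Si6-C3: at 100% of the stretch of the path in which the bonds change the electronic energy at B3LYP-D3(BJ)/def2-SVP in the gas phase is 9.1 kcal/mol above the minimum at the reactant end of the path, with Si6-O2 at 1.76 Å (bond order 0.69), Si6-C3 at 2.81 Å (0.02). The point at 100% of that stretch is not the path's end: its energy stands 22.8 kcal/mol above the minimum at the product end of the path. For the whole step, the calculation finds a reaction energy in electronic energy between the minima at the two ends of the path at B3LYP-D3(BJ)/def2-SVP in the gas phase that comes to -13.7 kcal/mol.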